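Notes on one saddle point and the several barriers it carries. Start with the drawing: `O=c1o[cH:2][cH:4][cH:8][cH:5]1.C[C:7]#[C:3]Br>>C[C:7]1=[C:3](Br)[C@H:2]2OC(=O)[C@@H:5]1[CH:8]=[CH:4]2`. The pyrone is a six-membered ring that holds a ring oxygen and a carbonyl group. C2 sits directly on the ring oxygen, C5 sits directly on the carbonyl carbon, and C4 and C8 lie between them. On the other partner, C7 carries the methyl group, C3 carries the bromine, and C7-C3 is the triple bond. Two bonds form: C5-C7 joins the methyl-bearing carbon to the carbon next to the carbonyl group, and C2-C3 joins the bromine-bearing carbon to the carbon next to the ring oxygen. In the drawn product, C4-C2 drops to a single bond, C5-C8 drops to a single bond, C8-C4 rises to a double bond, and C7-C3 is a double bond. The ring oxygen and the carbonyl carbon stay bonded to each other and bridge C2 and C5.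

As drawn, from left to right, this step is a Diels-Alder reaction of a 2-pyrone with an alkyne.

How high is the climb to the saddle point? From which starting point is it counted? How far does the number move from level to level? And where does the step end up?

Energies are given in electronic energy at ωB97M-V/def2-TZVP//B3LYP-D3(BJ)/def2-SVP in the gas phase, unless something else is named, and a barrier is counted from the separated molecules. For this step the calculation gives a 23.3 kcal/mol barrier in electronic energy above the separated molecules at ωB97M-V/def2-TZVP//B3LYP-D3(BJ)/def2-SVP in the gas phase. The minimum at the reactant end of the path is the complex of the two partners, a starting point of its own. The same saddle point then carries a 28.2 kcal/mol barrier in electronic energy above the complex of the two partners at ωB97M-V/def2-TZVP//B3LYP-D3(BJ)/def2-SVP in the gas phase. How far apart do the two zeros lie at the level of the geometry? Counted from the complex of the two partners the barrier in electronic energy at B3LYP-D3(BJ)/def2-SVP in the gas phase is 6.6 kcal/mol higher than counted from the separated molecules. The depth of the complex is no sharp number here: in a double-zeta basis close partners borrow each other's basis functions, and that lowers both the complex and the transition state by a few kcal/mol against the separated molecules.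

Next question: what do other levels give on the same structures? On the geometries optimised at B3LYP-D3(BJ)/def2-SVP, the saddle point's and those of the minima on both sides, the barrier in electronic energy above the separated molecules in the gas phase comes to 19.0 kcal/mol at B3LYP-D3(BJ)/def2-SVP, 17.5 kcal/mol at PBE0-D3(BJ)/def2-SVP, 26.4 kcal/mol at ωB97X-D/def2-TZVP and 23.3 kcal/mol at ωB97M-V/def2-TZVP. Two of these numbers I want as shifts against the level of the geometry. Set against B3LYP-D3(BJ)/def2-SVP, PBE0-D3(BJ)/def2-SVP//B3LYP-D3(BJ)/def2-SVP lowers the barrier, counted from the separated molecules, by 1.5 kcal/mol, both in electronic energy in the gas phase. And on the other side, set against B3LYP-D3(BJ)/def2-SVP, ωB97X-D/def2-TZVP//B3LYP-D3(BJ)/def2-SVP raises the barrier, counted from the separated molecules, by 7.4 kcal/mol, both in electronic energy in the gas phase.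

Last, where the step leads. The step has a reaction energy in electronic energy between the minima at the two ends of the path at B3LYP-D3(BJ)/def2-SVP in the gas phase that comes to -34.6 kcal/mol. The path has a reaction energy in electronic energy between the minima at the two ends of the path at ωB97M-V/def2-TZVP//B3LYP-D3(BJ)/def2-SVP in the gas phase that comes to -39.2 kcal/mol.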